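`O=[C:2]1[O:7][CH2:9][CH2:3]1`

Two bonds have to be broken here, C3-C9 and C2-O7, and nothing new has to be joined. That much can be read from the drawing of `O=[C:2]1[O:7][CH2:9][CH2:3]1`. The ring has four atoms: C2, which carries the outside oxygen, then O7, then the methylene carbon C9, then the methylene carbon C3, which closes back onto C2. The two bonds that break lie across the ring from each other, so the ring comes apart into two pieces. One holds O7 and C9 and is drawn as `[O:7]=[CH2:9]`. The other holds C2 and C3 and is drawn as `O=[C:2]=[CH2:3]`. In the drawn products, C9-O7 rises to a double bond, and C2-C3 rises to a double bond as well. The whole change is `O=[C:2]1[O:7][CH2:9][CH2:3]1>>[O:7]=[CH2:9].O=[C:2]=[CH2:3]`, and the four reacting atoms are the four ring atoms themselves.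

A drawing says what changes. It is silent on how. What has to be known, then? Does the ring open in one go, or is there a stop on the way? Which of the two breaking bonds has come further when the energy is at its top? Where on the path does that top lie, and how high is it?

Two conventions must be fixed so that the numbers mean something. On the energies: energies are given in electronic energy at B3LYP-D3(BJ)/def2-SVP in the gas phase, unless something else is named, and a barrier is counted from the minimum at the reactant end of the path. On the bonds: by bond order is meant the Wiberg bond order in the IAO basis.

As to stops on the way, the calculation finds that the path has a single stage.

Now the reactant end of the path, where the thing to look at is the pair of ring bonds, their lengths and their bond orders. The calculation gives that 3% into the stretch of the path in which the bonds change, the electronic energy at B3LYP-D3(BJ)/def2-SVP in the gas phase stands at 13.8 kcal/mol above the minimum at the reactant end of the path; C3-C9 is 1.60 Å long (bond order 0.97), C2-O7 is 1.41 Å long (0.96).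

The next thing to know is where each of the two bonds passes its midpoint. According to the calculation, C3-C9 is half changed at 52% of the stretch of the path in which the bonds change, and C2-O7 is half changed at 49% of that stretch.

Then the top of the path. Where is it? The calculation finds that the transition state lies at 59% of that stretch. How do the two bonds stand against each other there? By the computed bond orders, at the transition state, C2-O7 and C3-C9 are about equally far along. And on the place of that point among the bond changes, judged by how far the bond changes have come, the transition state is late.

How high is it? The calculation gives a barrier of 56.8 kcal/mol in electronic energy above the minimum at the reactant end of the path at B3LYP-D3(BJ)/def2-SVP in the gas phase. A sceptic asks for a second opinion on the same geometries, and that one gives a barrier of 59.9 kcal/mol in electronic energy above the minimum at the reactant end of the path at ωB97M-V/def2-TZVP//B3LYP-D3(BJ)/def2-SVP in the gas phase.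

What remains is the product end, where the question is what is left of the two ring bonds and where the energy stands. The calculation finds that 97% into the stretch of the path in which the bonds change, the electronic energy at B3LYP-D3(BJ)/def2-SVP in the gas phase stands at 43.7 kcal/mol above the minimum at the reactant end of the path; C3-C9 is 2.56 Å long (bond order 0.07), C2-O7 is 2.28 Å long (0.07).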